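`[cH:4]1cnc2ccc[cH:10][c:8]2[c:1]1-[n:5]1[cH:6]cc2c(OC)c(OC)c(OC)[cH:3][c:9]21`

This molecule is an indole joined through its ring nitrogen N5 to carbon C1 of a quinoline, with methoxy groups lined up along the benzene ring of the indole: `[cH:4]1cnc2ccc[cH:10][c:8]2[c:1]1-[n:5]1[cH:6]cc2c(OC)c(OC)c(OC)[cH:3][c:9]21`. What happens here is a biaryl-type turn through the plane. The single bond N5-C1 is the axle, with the indole ring system on the N5 side and the quinoline ring system on the C1 side. The origin of the energies and coordinates is the neural network potential OrbMol v2. Around N5-C1, C6 bears a hydrogen, C9 belongs to a fused ring, C4 bears a hydrogen and C8 belongs to a fused ring.

Look at the hydrogens along those edges. On the indole, H6 sits on C6 in the pyrrole ring, and H3 sits on the benzene carbon bonded to C9. On the quinoline, H4 sits on C4 in the pyridine ring, and H10 sits on the benzene carbon bonded to C8. The methoxy groups lie away from the axle, on the far side of the benzene ring.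

The drawing leaves several things open. How far from the plane does the axle sit at rest, and how far does it come round at the top? Which atoms face each other during the passage? Which hydrogens meet, and how near do they get? Does the frame around the axle give way? What does the passage cost?

Start with the turn itself. In the starting form the twist about N5-C1 is about 55°, at the top of the barrier 6°, in the final form about 55°. At the top of the barrier C9 faces C4 and C6 faces C8. At the top of the barrier the torsion angle C9-N5-C1-C8 comes to 174°. Now go to the hydrogens. On the edge where C9 faces C4, the closest contact at the top of the barrier is H3···H4 at 1.75 Å. Where C6 passes C8, the nearest approach is H6···H10 at 1.71 Å. Then check the frame around the axle. At the top of the barrier the angle C9-N5-C1 comes to 127°; it is 126° in the starting form and 126° in the final form. N5-C1 keeps the value 1.41 Å from start to end.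

The potential approximates ωB97M-V in def2-TZVPD. The energies come from that same set of calculations, and the start and end are drawn alike. Barriers start from the starting form, as gas-phase electronic energy, save where noted. The passage costs a barrier of 15.6 kcal/mol in electronic energy. One initial conformer lies behind the barrier. At the same top, the calculation gives 16.8 kcal/mol as the free energy of activation at 298 K (low modes treated after Grimme). End minus start comes to 0.0 kcal/mol in electronic energy, and the two count as level. In free energy at 298 K, end minus start is 0.0 kcal/mol. The passage with C9 facing C8 was not computed.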